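`OC/[CH:2]=[CH:7]/COC/[CH:4]=[CH:6]/[CH:8]=[CH2:9]`

Let us start with the bonds. C9-C2 forms and C4-C7 forms, and those two are all that has to be made; nothing is broken outright. Around them, C9-C8 drops to a single bond, C6-C4 drops to a single bond, C2-C7 drops to a single bond, and C8-C6 rises to a double bond. We draw the reactant as `OC/[CH:2]=[CH:7]/COC/[CH:4]=[CH:6]/[CH:8]=[CH2:9]`. The diene carbons C4, C6, C8 and C9 stand at one end of the chain, the alkene C2-C7 with its hydroxymethyl group at the other, and an ether tether joins C4 to C7 through two methylene groups and the oxygen. Both partners sit in one molecule, so the product is bicyclic: `OC[C@H:2]1[CH2:9][CH:8]=[CH:6][C@@H:4]2COC[C@@H:7]21`, a cyclohexene that shares the C4-C7 bond with a five-membered ether ring. The shape of the transition state in the calculation is cis.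

Now the questions we want on the board. How high is the climb to this saddle point? What does the step give back once both rings are closed? And how does each answer depend on the level we ask? For the bookkeeping, the level is B3LYP-D3(BJ)/def2-SVP in the gas phase and the energies are given in electronic energy, unless something else is named; a barrier is counted from the reactant at its lowest located minimum.

We take the geometry's own level as the starting point, where the optimised structures yield a barrier of 23.3 kcal/mol in electronic energy above the reactant at its lowest located minimum at B3LYP-D3(BJ)/def2-SVP in the gas phase. For the whole step we then write down a reaction energy in electronic energy between the separate, relaxed molecules of the two sides at B3LYP-D3(BJ)/def2-SVP in the gas phase that comes to -35.0 kcal/mol.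

Next we keep those structures and change only the basis set. The single points bring a barrier of 21.5 kcal/mol in electronic energy above the reactant at its lowest located minimum at B3LYP-D3(BJ)/6-31G(d)//B3LYP-D3(BJ)/def2-SVP in the gas phase. Against our starting point, in electronic energy in the gas phase, the change from B3LYP-D3(BJ)/def2-SVP to B3LYP-D3(BJ)/6-31G(d)//B3LYP-D3(BJ)/def2-SVP lowers the barrier, counted from the reactant at its lowest located minimum, by 1.8 kcal/mol. Beside it on the board stands a reaction energy in electronic energy between the separate, relaxed molecules of the two sides at B3LYP-D3(BJ)/6-31G(d)//B3LYP-D3(BJ)/def2-SVP in the gas phase that comes to -35.9 kcal/mol.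

The remaining level differs in functional and in basis set. Here we obtain a barrier of 26.7 kcal/mol in electronic energy above the reactant at its lowest located minimum at ωB97M-V/def2-TZVP//B3LYP-D3(BJ)/def2-SVP in the gas phase. The step as a whole has a reaction energy in electronic energy between the separate, relaxed molecules of the two sides at ωB97M-V/def2-TZVP//B3LYP-D3(BJ)/def2-SVP in the gas phase that comes to -38.8 kcal/mol. As for the shift, in electronic energy in the gas phase, the change from B3LYP-D3(BJ)/def2-SVP to ωB97M-V/def2-TZVP//B3LYP-D3(BJ)/def2-SVP raises the barrier, counted from the reactant at its lowest located minimum, by 3.4 kcal/mol.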